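The two bonds to be made in `c1ccc([C:9]#[N+:2][S-:6])cc1.Brc1ccc([C:1]#[CH:7])cc1>>Brc1ccc(-[c:1]2[s:6][n:2][c:9](-c3ccccc3)[cH:7]2)cc1` are C9-C7 and S6-C1, and none has to be broken outright. The step drawn here, read from left to right, is a 1,3-dipolar cycloaddition of a nitrile sulfide to an alkyne. One reactant is the nitrile sulfide, a chain of three atoms in which carbon C9 is triple-bonded to nitrogen N2 and N2 carries sulfur S6. The drawing puts a formal positive charge on N2 and a formal negative charge on S6, and C9 bears an unsubstituted phenyl ring. The other reactant is a terminal alkyne with a triple bond C7-C1. Its carbon C7 bears hydrogen, while C1 bears a phenyl ring with bromine para to the alkyne. The new bond C9-C7 joins the phenyl-bearing carbon of the dipole to the hydrogen-bearing end of the alkyne. The new bond S6-C1 joins the negatively charged sulfur to the aryl-bearing end. Two orientations of the alkyne are open to the dipole, and the one with sulfur on the hydrogen-bearing carbon is not the one drawn here. The product is an isothiazole, a five-membered ring of S6, N2, C9, C7 and C1, and it carries no formal charges. C9-N2 and C7-C1, each triple in its reactant, are ring bonds in the product. A barrier is counted from the separated molecules; barriers are told in electronic energy, at B3LYP-D3(BJ)/def2-SVP; no structure was relaxed in a solvent model: each such model acts on the gas-phase geometries as they are. From the gas phase to a conductor-like polarizable continuum model of toluene this step's barrier goes from 6.6 kcal/mol to 7.9 kcal/mol: a change of +1.3 kcal/mol. Across the 413 steps counted in this class, the barrier shifts by a median of +1.3 kcal/mol, in eight of ten steps by +1.0 kcal/mol to +2.0 kcal/mol; this step belongs to those counted and lies within that span. When a further step of the class is taken up, its barrier in the gas phase plus 1.3 kcal/mol stands for the one in the conductor-like model of toluene, in most cases within 0.7 kcal/mol (so far does the span reach from its median); the margin speaks of the shift alone and leaves open whether the continuum model is right; more than half of the median shift is margin here (0.7 kcal/mol of 1.3 kcal/mol): the direction carries to a further step, the size much less so. Put to this step, the rule gives 6.6 kcal/mol plus 1.3 kcal/mol, or 7.9 kcal/mol: to the tenth the barrier computed in the conductor-like model of toluene; the barrier in the gas phase, left as it is, lies 1.3 kcal/mol from the value computed in the conductor-like model of toluene.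

How often such an estimate holds was counted on some computed cases of the class; for further cases it may hold less often.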